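Look at what is drawn on the board: `c1c(CO[CH2:5]CCC)occ(c1=O)O.[N:7]1(C(c2ccccc2C1=O)=O)[O:3]>>C([CH:5]OCc1occ(O)c(c1)=O)CC.C1(c2ccccc2C([N:7]1[OH:3])=O)=O`. The substrate has a butyl chain and a six-membered oxygen ring, joined through an ether oxygen and a methylene group. C5 is the chain carbon bonded to that ether oxygen. The phthalimide oxyl carries its radical oxygen, O3, on N7. What changes between the two sides? H5 is bonded to C5 on the left and to O3 on the right, so the C5-H5 bond breaks and the H5-O3 bond forms.

Read left to right, the step is a hydrogen atom transfer to the phthalimide N-oxyl radical.

The forecaster was given the drawings, the bonds that change, the method and what was asked, and no number. How would you reason from there? The forecaster reasoned that the lone pair of the ether oxygen would stabilise the developing carbon radical and weaken C5-H5. It also thought that a polar transition state would lower the barrier further. The forecaster judged that the two imide carbonyl groups should make the oxyl oxygen more electrophilic and so reinforce this match. The forecaster argued that the oxygen-hydrogen bond formed should be somewhat weaker than the carbon-hydrogen bond broken. The step should therefore cost some energy, and the transition state should be slightly late, with H5 somewhat closer to O3 than to C5. The forecaster also reasoned that oxygen-hydrogen bonds would be intrinsically shorter than carbon-hydrogen bonds, which should push the same way. The forecaster assumed that the barrier should be an intrinsic part plus the energy cost of the step.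

Now you can open the calculation. Values are gas-phase electronic energy, counted from the two partners' complex. The source of the energies and structures is the neural network potential OrbMol v2. The potential was fitted to ωB97M-V with def2-TZVPD. Every electronic energy includes a correction from a small network taught on similar steps at the potential's target DFT level. For the step as a whole, you have an energy change of 11.0 kcal/mol from one end of the path to the other, the products lying together as one complex. How high is the climb? The step faces a barrier that comes to 21.3 kcal/mol. The blind forecast of 14.0 kcal/mol for the barrier was 7.3 kcal/mol too low. The barrier counts from a single arrangement and conformer of the partners, and a lower one may exist.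

What about N7-O3, the bond at the oxyl oxygen? The optimised structures have N7-O3 of length 1.25 Å at the reactant end, an N7-O3 distance of 1.33 Å at the saddle point and an N7-O3 distance of 1.36 Å in the path's last minimum.

Now turn to the hydrogen itself. On the substrate side you find a C5-H5 separation of 1.10 Å at the reactant end of the path, and the saddle point has C5-H5 of length 1.30 Å in the transition structure. The guess of 1.30 Å for C5-H5 was right to the printed digit.

And the new bond? The product has an H5-O3 length of 0.99 Å at the product end of the path, and the saddle point has an H5-O3 distance of 1.25 Å in the transition state. The forecast of 1.21 Å for H5-O3 came out 0.04 Å too short. The electronic energies contain no zero-point energy, while a hydrogen moves in this step.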